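Faced with `CCOC(=O)[C:9]1=[CH:4][C:2](=O)[C:8](=[O:6])[O:1]1>>CCOC(=O)[C:9]([CH:4]=[C:2]=O)=[O:1].[C-:8]#[O+:6]`, the forecaster reasoned that the five-membered ring would give up C8 along with O6. The step drawn here, read from left to right, is a loss of carbon monoxide from a furan-2,3-dione to an alpha-oxoketene. The ring of the reactant is made of O1, C9, C4, C2 and C8. C8 carries O6 as a carbonyl oxygen, C2 carries a second carbonyl oxygen, and C9 carries the ester group. As drawn, two bonds break, O1-C8 and C8-C2, and both are bonds to C8. On the product side O1-C9 rises to a double bond, C2-C4 rises to a double bond, and C4-C9 drops to a single bond. O1 ends as the ketone oxygen on C9, C2 ends as the middle carbon of the ketene unit, and C8 leaves with O6 as carbon monoxide.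

The forecaster judged C8-C2 the weak bond of the pair, a single bond between two carbonyl carbons polarized by two adjacent oxygens. It reasoned that this bond should be stretched a long way at the saddle point. The forecaster expected O1-C8 to keep partial double-bond character as long as the lone pair of O1 could donate into C8. It concluded that O1-C8 would be only moderately lengthened at the saddle point. The forecaster reasoned that the departing fragment would only have to tighten its carbon-oxygen double bond into a triple bond, which should make it a good leaving fragment. The ester group on C9 and the conjugation of C9 with C4 were thought to help the developing ketene and should lower the barrier somewhat. From these points the forecaster inferred a definite height for the free-energy barrier. The forecaster concluded that the transition state would be central, with C8-C2 mostly broken and O1-C8 partly broken.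

The optimised reactant has C8-C2 measuring 1.56 Å at the reactant end of the path, and the path reaches C8-C2 measuring 2.01 Å at the transition state. The forecast of 2.05 Å for C8-C2 was 0.04 Å too long, which counts as a hit. The ring bond from the oxygen side opens from O1-C8 measuring 1.39 Å at the reactant end of the path to O1-C8 measuring 2.07 Å at the transition state. The forecast of 1.72 Å for O1-C8 was 0.35 Å too short.

The charges are IAO charges and the bond orders are of Wiberg's kind, in the IAO basis, at B3LYP-D3(BJ)/def2-SVP. The two bonds to C8 come out as O1-C8 with a bond order of 0.25 at the transition state and C8-C2 with a bond order of 0.41. The bonds that tighten show O1-C9 with a bond order of 1.58, C8-O6 with a bond order of 2.39 and C2-C4 with a bond order of 1.40. Beside these stands C4-C9 with a bond order of 1.25. The charge on the departing carbon runs from 0.47 e on C8 at the reactant end of the path to 0.30 e on C8 at the transition state. The ring oxygen goes from -0.30 e on O1 at the reactant end of the path to -0.38 e on O1 at the transition state, and the neighbouring carbonyl carbon goes from 0.30 e on C2 at the reactant end of the path to 0.42 e on C2 at the transition state. O1-C8 has covered 75% of the way to its product bond order, while C8-C2 has covered 53% of the way to its product bond order. The forecast that C8-C2 would be further broken than O1-C8 does not hold. The two breaking bonds have made 64% of their change in bond order on average, with a synchronicity of 0.83 at the transition state. Along the path C8-C2 lags behind O1-C8, and the path runs in one stage. The blind forecast that the transition state would be central does not hold: the transition state is late.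

Energy is the remaining question. Unless something else is named, an energy here is a free energy (harmonic, 1 atm) at ωB97X-D/def2-SVP on geometries from B3LYP-D3(BJ)/def2-SVP in the gas phase, and a barrier is counted from the minimum at the reactant end of the path. The whole step comes out with a reaction energy of 8.6 kcal/mol in free energy (harmonic, 1 atm) between the minima at the two ends of the path at ωB97X-D/def2-SVP//B3LYP-D3(BJ)/def2-SVP in the gas phase. For the surrounding medium, going from the gas phase to the SMD (solvation model based on density) continuum model of toluene at B3LYP-D3(BJ)/def2-SVP, in electronic energy, raises the barrier, counted from the reactant at its lowest located minimum, by 2.4 kcal/mol. Going from the gas phase to the SMD (solvation model based on density) continuum model of acetonitrile at B3LYP-D3(BJ)/def2-SVP, in electronic energy, raises the barrier, counted from the reactant at its lowest located minimum, by 3.8 kcal/mol. On the geometries optimised at B3LYP-D3(BJ)/def2-SVP, the saddle point's and those of the minima on both sides, the barrier in free energy (harmonic, 1 atm) above the minimum at the reactant end of the path in the gas phase comes to 21.4 kcal/mol at B3LYP-D3(BJ)/def2-SVP, 20.2 kcal/mol at B3LYP-D3(BJ)/6-31G(d), 18.2 kcal/mol at B3LYP-D3(BJ)/def2-TZVP, 24.3 kcal/mol at M06-2X/6-31G(d) and 26.6 kcal/mol at ωB97X-D/def2-SVP. The blind forecast of 31.0 kcal/mol for the barrier in free energy (harmonic, 1 atm) above the minimum at the reactant end of the path at ωB97X-D/def2-SVP//B3LYP-D3(BJ)/def2-SVP in the gas phase was 4.4 kcal/mol too high. For steps of this kind the more reliable ωB97M-V/def2-TZVP puts the reaction energy about 8 kcal/mol lower than ωB97X-D/def2-SVP does, which would make it about +1 kcal/mol in free energy for this step. For steps much like this one ωB97M-V/def2-TZVP puts the barrier about 3 kcal/mol higher than B3LYP-D3(BJ)/def2-TZVP does.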